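What sits at the reacting atoms? In `c1ccc(Oc2cnc[c:3]([N:5]=[N+:6]=[N-:4])[n:2]2)cc1>>c1ccc(Oc2cnc[c:3]3[n:5][n:6][n:4][n:2]23)cc1`, the azide group hangs on C3 through N5, with N6 in its middle and N4 at its open end. N2 is the ring nitrogen beside C3, and its other neighbour is the ring carbon that carries the phenoxy group. The ring is six-membered and holds a second nitrogen. The step drawn here, read from left to right, is an azide-tetrazole ring closure.

Which bonds must change? One bond forms, N2-N4, and none breaks. The drawn product holds a new five-membered ring.

What could the groups do to this closure? The forecaster reasoned that the second ring nitrogen draws density from N2 and weakens its lone pair as a nucleophile. That should raise the barrier a little. The forecaster expected the phenoxy group to push density back toward N2 and partly make up for this. It judged N4 a reasonable electrophilic end of the azide. The forecaster estimated the barrier from these effects. The forecaster pictured a strongly bent azide at the transition state, with N2 and N4 still well separated.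

What marks the located structure as a saddle point? It has a single imaginary frequency of 331i cm-1. How far apart do the two nitrogens stand there? The optimised structure has N2-N4 measuring 1.86 Å at the transition state, and the closed ring has N2-N4 measuring 1.35 Å at the product end of the path. The blind forecast of 2.08 Å for N2-N4 at the transition state is 0.22 Å longer than the calculated value.

A distance alone cannot tell how much bonding exists, so a second measure is needed. By bond order is meant the Wiberg bond order in the IAO basis, by charge the IAO charge, at B3LYP-D3(BJ)/def2-SVP. At the saddle point the calculation finds a bond order of 0.55 for N2-N4 at the transition state, a bond order of 1.24 for C3-N5 and a bond order of 2.01 for N6-N4. How far has N2-N4 come? N2-N4 has made 45% of its change in bond order. Where does the saddle point lie between the two ends? The transition state is central, and the path has a single stage.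

Only now comes the question of height. Unless something else is named, barriers are counted from the minimum at the reactant end of the path and given in electronic energy, in the gas phase, at ωB97M-V/def2-TZVP//B3LYP-D3(BJ)/def2-SVP. The climb comes out as a 23.2 kcal/mol barrier at ωB97M-V/def2-TZVP//B3LYP-D3(BJ)/def2-SVP in the gas phase, in electronic energy, above the minimum at the reactant end of the path. The blind forecast of 23.0 kcal/mol for the barrier in electronic energy above the minimum at the reactant end of the path at ωB97M-V/def2-TZVP//B3LYP-D3(BJ)/def2-SVP in the gas phase lies 0.2 kcal/mol under the calculated value and counts as a hit. And where does the step end? The closed ring stands at a reaction energy of 4.2 kcal/mol at ωB97M-V/def2-TZVP//B3LYP-D3(BJ)/def2-SVP in the gas phase, in electronic energy, between the minima at the two ends of the path.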